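`[CH:3]#[N+:9][S-:6].C[C:4](C)=[CH:5]C=O>>C[C:4]1(C)[CH:3]=[N:9][S:6][C@@H:5]1C=O`

`[CH:3]#[N+:9][S-:6].C[C:4](C)=[CH:5]c1cccnc1>>C[C:4]1(C)[CH:3]=[N:9][S:6][C@@H:5]1c1cccnc1`

The pair shown is made of two reactions of a single class: each time, from left to right as drawn, a 1,3-dipolar cycloaddition of a nitrile sulfide to an alkene.

Both reactions have the same nitrile sulfide on the left-hand side: C3 carries a hydrogen and a triple bond to N9, S6 stands on N9, and N9 and S6 bear formal positive and negative charges. Both alkene partners have two methyl groups on C4, a double bond from C4 to C5, and one hydrogen on C5. The one group that is changed is the remaining substituent on C5: a formyl group in the formyl member, a 3-pyridyl group in the 3-pyridyl member.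

The right-hand side of each reaction is a single molecule with a five-membered ring. In both members two bonds form, C3-C4 and S6-C5, and no bond breaks as drawn. C3-N9 is triple on the left-hand side and double on the right-hand side, and C4-C5 drops to a single bond. The formal charges on N9 and S6 are gone.

On each side the changed group is bonded directly to C5, an atom whose bonds change. On the right-hand side, C5 is a ring atom and the group is a substituent outside the ring.

A difference of 1.0 kcal/mol or less is too close to call; above that, the lower reaction energy is the more negative or less positive one; gas phase and electronic energy are common to the four reaction energies; at neither level is a structure relaxed again: reactants and products stand as optimised at B3LYP-D3(BJ)/def2-SVP; right-hand side less left-hand side, taken between the separate, relaxed molecules of the two sides: that is either member's reaction energy.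

The reaction energies at M06-2X/def2-TZVP are -44.1 kcal/mol (the formyl member) and -45.3 kcal/mol (the 3-pyridyl member): a difference of 1.2 kcal/mol, and the 3-pyridyl member lies lower.

The formyl member has a reaction energy of -49.1 kcal/mol at ωB97M-V/def2-TZVP, the 3-pyridyl member one of -51.4 kcal/mol: the 3-pyridyl member is lower in reaction energy by 2.3 kcal/mol.

Run the 3-pyridyl member's reaction forwards and the formyl member's backwards, on paper: the energy of that exchange is the 3-pyridyl member's reaction energy less the formyl member's.

Between M06-2X/def2-TZVP and ωB97M-V/def2-TZVP the shifts in reaction energy are -5.0 kcal/mol for the formyl member, -6.1 kcal/mol for the 3-pyridyl member; the difference was -1.2 kcal/mol and becomes -2.3 kcal/mol: a change of 1.1 kcal/mol.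

For 1,143 counted pairs from 638 reactions of the class, the median shift of a reaction energy is 6.0 kcal/mol in size, the median change of a difference 0.4 kcal/mol; eight in ten differences change by 0.8 kcal/mol or less; 896 pairs can be ranked at M06-2X/def2-TZVP, and at ωB97M-V/def2-TZVP the ranking is unchanged in 829, reversed in none and lost, as too close, in 67; this pair was itself counted for the class.

Given a further pair from this class, the difference at M06-2X/def2-TZVP is kept as the estimate at ωB97M-V/def2-TZVP, with 0.8 kcal/mol either way covering eight cases out of ten; in 829 of the 896 ranked pairs the lower member stays the same; single reaction energies are shifted at least twice as much, 6.0 kcal/mol against 0.4 kcal/mol in the median; what is measured is the change of level, not the error of either level.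

This pair's own difference changes by 1.1 kcal/mol between the two settings, outside the rule's 0.8 kcal/mol; the 3-pyridyl member stays the lower member, at M06-2X/def2-TZVP and at ωB97M-V/def2-TZVP.

How often such an estimate holds was counted on some computed cases of the class; for further cases it may hold less often.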